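The bonds to be made and broken carry their atom labels in the reaction as drawn: `O=[C:5]1[CH2:3][CH:4]=[CH:9][C@H:7](C2CCCC2)[O:2]1>>O=[C:5]=[O:2].C1CCC(/[CH:7]=[CH:9]/[CH:4]=[CH2:3])C1`. The step drawn here, read from left to right, is a retro-hetero-Diels-Alder loss of carbon dioxide from a 3,6-dihydro-2-pyranone to a diene. The reactant is one molecule built on a six-membered ring of five carbons and one oxygen. Around that ring the atoms run C5, C3, C4, C9, C7 and O2, and O2 is bonded to C5. C5 is the carbonyl carbon of a cyclic ester: it carries an unlabelled oxygen by a double bond, the ring oxygen O2 by a single bond, and the methylene carbon C3. C3 bears two hydrogens and links C5 to the alkene carbon C4. C4 and C9 share the one carbon-carbon double bond of the ring, and each bears one hydrogen. C7 is the stereocentre of the molecule: it carries one hydrogen, a cyclopentyl group, C9 and O2. The cyclopentyl group is the one carbon substituent on the ring, and none of its atoms is labelled.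

C3-C5 breaks and C7-O2 breaks, two single bonds of the ring. C3-C4 rises to a double bond, C9-C7 rises to a double bond and O2-C5 rises to a double bond, while C4-C9 drops to a single bond. Every pair of atoms bonded in the products is already bonded in the reactant, so no new connection appears. The six-membered ring is gone, and two molecules stand in its place. C5 now bears two doubly bonded oxygens and nothing else, in carbon dioxide. The other product is an open-chain diene: C3 is now a terminal methylene carbon, and C7, with its hydrogen and cyclopentyl group, is no longer a stereocentre. The new double bond at C7 is drawn with E geometry, the cyclopentyl group and C4 trans across it.

In this class one molecule passes through the saddle point; level, geometries and harmonic frequencies: B3LYP-D3(BJ)/def2-SVP; an ideal gas, 298.15 K, 1 atm; barriers count from the reactant at its lowest located minimum. From electronic to Gibbs free energy a barrier adds three changes: zero-point energy, thermal enthalpy, and entropy times minus the temperature. In electronic energy 36.9 kcal/mol, in free energy 33.6 kcal/mol: this reaction's correction comes to -3.3 kcal/mol. The entropy term alone comes to -1.1 kcal/mol: a single molecule keeps its translation and nearly all its rotation on the way to the saddle point. Over 491 counted reactions of the class: a median of -2.2 kcal/mol, -2.9 kcal/mol to -1.4 kcal/mol for four in five; here it lies under that range. Among these reactions a correction of -2.2 kcal/mol brought the electronic barrier to the one in free energy, within a margin of 0.8 kcal/mol, in at least four cases in five. Here: 34.7 kcal/mol with the median correction, 33.6 kcal/mol by the calculation: 1.1 kcal/mol apart, outside the margin.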